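The forecaster saw only the structures, the bonds that change, the level, the medium and what was asked. The forecaster saw no number of the calculation.

The reaction as drawn is `[CH:6]#[N+:4][CH2-:7].C[C:2](C)=[CH:3]C(F)(F)F>>C[C:2]1(C)[CH:6]=[N:4][CH2:7][C@@H:3]1C(F)(F)F`. The step drawn here, read from left to right, is a 1,3-dipolar cycloaddition of a nitrile ylide to an alkene. Partner A is `[CH:6]#[N+:4][CH2-:7]`, which bears N4, C6 and C7, and partner B is `C[C:2](C)=[CH:3]C(F)(F)F`, which bears C2 and C3. In partner A, N4 stands between C6 and C7, with a positive formal charge on N4 and a negative one on C7. In partner B, C2 bears two methyl groups and C3 bears the trifluoromethyl group. Two bonds form, C6-C2 and C7-C3, while C2-C3 drops to a single bond and N4-C6 drops from a triple to a double bond. The product is a five-membered ring.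

The forecaster reasoned that donation from the dipole into the alkene would control the step. It expected the trifluoromethyl group to pull electron density out of the alkene. The forecaster reasoned, probably mistakenly, that this would make C3 the electrophilic end for the carbanion-like C7 to attack; in the usual picture the electrophilic end is the far carbon, C2. It expected the two methyl groups on C2 to shield that carbon. On these premises, the forecaster judged C2 to be the poorer acceptor for the C6 end. It concluded that C7-C3 would be the shorter of the two forming bonds at the transition state and that C6-C2 would be the longer. The forecaster reasoned that a very reactive dipole and an activated alkene should give a low barrier. It expected the two methyl groups to raise that barrier somewhat. It reasoned that two strong sigma bonds replacing two pi bonds should make the step very exothermic. The forecaster concluded that a low barrier on so downhill a surface would put the transition state early.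

In the calculation, the path has a single stage. The optimised saddle point has C6-C2 at 2.34 Å at the transition state. The forecast of 2.45 Å for C6-C2 is 0.11 Å longer than the calculated value and counts as a hit. The second new bond stands at C7-C3 at 2.56 Å. For this bond, the forecast of 2.15 Å for C7-C3 is 0.41 Å shorter than the calculated value. Set side by side, C6-C2 at the transition state, 2.34 Å, is shorter than C7-C3, 2.56 Å. The forecast that C7-C3 would be the shorter forming bond does not hold. The ring of the product has C6-C2 at 1.52 Å at the product end of the path and C7-C3 at 1.56 Å.

How far have the bonds come at the saddle point? Bond orders are Wiberg bond orders in the IAO basis and charges are IAO charges, at B3LYP-D3(BJ)/def2-SVP. The new bonds carry a C6-C2 bond order of 0.26 at the transition state and a C7-C3 bond order of 0.21. Two other bonds carry a C2-C3 bond order of 1.58 and an N4-C7 bond order of 1.49. C6-C2 has made 26% of its change in bond order, and C7-C3 has made 21% of its change in bond order. The two forming bonds have made 24% of their change in bond order on average. As to the look of the saddle point, the blind forecast that the transition state would be early holds: the saddle point is early. Between the partners, partner A has given up 0.14 e of charge at the transition state, and partner B has taken up 0.14 e of charge at the transition state.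

The energies of the step come next. Energies are given in electronic energy at ωB97M-V/def2-TZVP//B3LYP-D3(BJ)/def2-SVP in the gas phase and a barrier is counted from the separated molecules, unless something else is named. Among the frontier orbitals of the two partners, the gap from the HOMO of partner B to the LUMO of partner A at B3LYP-D3(BJ)/def2-SVP, 7.0 eV, is larger than the gap from the HOMO of partner A to the LUMO of partner B at B3LYP-D3(BJ)/def2-SVP, 5.2 eV. Across the whole step the calculation finds a reaction energy of -76.1 kcal/mol between the separate, relaxed molecules of the two sides, in electronic energy at ωB97M-V/def2-TZVP//B3LYP-D3(BJ)/def2-SVP in the gas phase. The climb to the saddle point divides into distortion and interaction: the 9.9 kcal/mol of electronic energy to distort partner A, the 7.0 kcal/mol of electronic energy to distort partner B and the electronic interaction energy of -14.3 kcal/mol between them add up to the barrier of 2.6 kcal/mol in electronic energy above the separated molecules at B3LYP-D3(BJ)/def2-SVP in the gas phase. For the height of the climb itself, the calculation gives a 5.8 kcal/mol barrier above the separated molecules, in electronic energy at ωB97M-V/def2-TZVP//B3LYP-D3(BJ)/def2-SVP in the gas phase. The blind forecast of 10.0 kcal/mol for the barrier in electronic energy above the separated molecules at ωB97M-V/def2-TZVP//B3LYP-D3(BJ)/def2-SVP in the gas phase lies 4.2 kcal/mol over the calculated value.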